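Good morning, and look at the board, where today's step is drawn: `C[Si](C)(C)O[C:4]([CH:9]=[CH2:1])=[CH2:6].FC[CH:3]=[O:8]>>C[Si](C)(C)O[C:4]1=[CH:9][CH2:1][O:8][C@H:3](CF)[CH2:6]1`. The forecaster's first thought on seeing it was that the silyloxy group on C4 should make the terminal carbon C6 strongly nucleophilic. What about the other molecule? The forecaster reasoned that the fluoromethyl group beside C3 would make that carbonyl carbon more electrophilic. It expected C6-C3 to form clearly ahead of C1-O8. The forecaster argued that O8 would be the nucleophilic end of the carbonyl, and it argued that C1 would have no special activation.

How long should the two bonds be at the transition state? The forecaster expected C6-C3 to be well developed and C1-O8 to stay long. It pictured a forming adduct with some zwitterion-like character. How high should the barrier be? The forecaster assumed that the silyloxy group and the fluorine would lower it, and it expected the loss of diene conjugation to cost energy. And the look of the transition state? The second bond would be barely engaged and the diene only modestly distorted, so the forecaster concluded that the transition state would be early.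

Now leave the forecast and read the drawing with me. As drawn, from left to right, this step is a hetero-Diels-Alder reaction of a diene with a heterodienophile. Partner A is `[CH2:1]=[CH:9][C:4](=[CH2:6])O[Si](C)(C)C`, which bears C1, C4, C6 and C9, and partner B is `[O:8]=[CH:3]CF`, which bears C3 and O8. Two bonds form, C6-C3 and C1-O8, and a new ring of six atoms closes in the product. C3-O8 drops to a single bond. In the carbon chain of the diene, C4-C9 rises to a double bond, while C6-C4 and C9-C1 each drop to a single bond. The silyloxy group stays on C4.

What do you meet on the way from one side to the other? The optimised structure is endo, its reacting atoms form a ring of six atoms, and it has a single imaginary frequency of 468i cm-1. Take the carbon-carbon bond now. This saddle point has C6-C3 at 1.90 Å at the transition state. The forecast of 2.05 Å for C6-C3 is 0.15 Å longer than the calculated value and counts as a hit. The path carries this bond on to C6-C3 at 1.53 Å at the product end of the path.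

Now the carbon-oxygen bond. Here the same structure shows C1-O8 at 2.27 Å at the transition state. The forecast of 2.55 Å for C1-O8 is 0.28 Å longer than the calculated value. Down the path you reach C1-O8 at 1.42 Å at the product end of the path.

How high is the climb, then? Energies are given in electronic energy at ωB97M-V/def2-TZVP//B3LYP-D3(BJ)/def2-SVP in the gas phase and a barrier is counted from the separated molecules, unless something else is named. Start with what it costs to bend the two molecules into their shapes at the saddle point. The 24.7 kcal/mol of electronic energy to distort partner A, the 17.8 kcal/mol of electronic energy to distort partner B and the electronic interaction energy of -32.8 kcal/mol between them add up to the barrier of 9.7 kcal/mol in electronic energy above the separated molecules at B3LYP-D3(BJ)/def2-SVP in the gas phase. The figure to carry away from this section is a 17.8 kcal/mol barrier at ωB97M-V/def2-TZVP//B3LYP-D3(BJ)/def2-SVP in the gas phase, in electronic energy, above the separated molecules. The blind forecast of 21.0 kcal/mol for the barrier in electronic energy above the separated molecules at ωB97M-V/def2-TZVP//B3LYP-D3(BJ)/def2-SVP in the gas phase lies 3.2 kcal/mol over the calculated value.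

What lies at the far end of the step? There you meet a reaction energy of -28.4 kcal/mol at ωB97M-V/def2-TZVP//B3LYP-D3(BJ)/def2-SVP in the gas phase, in electronic energy, between the separate, relaxed molecules of the two sides. Turn next to the frontier orbitals of the two partners. The gap from the HOMO of partner B to the LUMO of partner A at B3LYP-D3(BJ)/def2-SVP, 6.8 eV, is larger than the gap from the HOMO of partner A to the LUMO of partner B at B3LYP-D3(BJ)/def2-SVP, 4.7 eV.

One question remains: how far along is the transition state? Bond orders are Wiberg bond orders in the IAO basis and charges are IAO charges, at B3LYP-D3(BJ)/def2-SVP. The two new bonds show a bond order of 0.55 for C6-C3 at the transition state and a bond order of 0.24 for C1-O8. Around the old diene you find a bond order of 1.27 for C4-C9, a bond order of 1.29 for C6-C4 and a bond order of 1.63 for C9-C1. The carbonyl bond stands at a bond order of 1.42 for C3-O8. What does the motion over the saddle point look like? C6-C3 makes up 77% of the stretching of the two forming bonds in the imaginary mode, and C1-O8 makes up 23% of the stretching of the two forming bonds in the imaginary mode. Along the path C1-O8 lags behind C6-C3. How far has each new bond come? C6-C3 has made 56% of its change in bond order at the transition state, and C1-O8 has made 24% of its change in bond order. For the pair you can also write down a synchronicity of 0.61 at the transition state. The path has a single stage. The two forming bonds have made 40% of their change in bond order on average at the transition state. The blind forecast that the transition state would be early does not hold: the transition state is central.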